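`[CH:7]#[N+:9][S-:3].C[C:4](C)=[CH:6]c1ccc(Br)cc1`

Start with the alkene. C4 carries two methyl groups and no hydrogen, while C6, its neighbour across the double bond, carries one hydrogen and a para-bromophenyl ring. The other partner is a nitrile sulfide, a chain of three atoms with a single hydrogen on it: C7 carries that hydrogen and is triple-bonded to N9, and N9 is singly bonded to S3. As drawn, N9 bears a formal plus charge and S3 a formal minus charge. The chain therefore has a carbon at one end and a sulfur at the other, and the alkene has a carbon with two methyl groups at one end and a carbon with an aryl ring at the other.

The step as drawn is `[CH:7]#[N+:9][S-:3].C[C:4](C)=[CH:6]c1ccc(Br)cc1>>C[C:4]1(C)[CH:7]=[N:9][S:3][C@@H:6]1c1ccc(Br)cc1`. Each end of the chain meets one end of the alkene: C7 joins C4, the carbon with the methyl groups, and S3 joins C6, the carbon with the aryl ring. C7-C4 is a new bond and S3-C6 is a new bond, both in the same step. C4-C6 drops to a single bond, and C7-N9 drops to a double bond. N9 and S3 lose their formal charges, and N9 stays bonded to S3. Reading around the product from C4 through C7, N9, S3 and C6 and back to C4 gives a five-membered ring. C4 keeps both methyl groups, C7 keeps its hydrogen, and C6 keeps its hydrogen and its aryl ring and is drawn as a stereocentre with one configuration. No bond in the aryl ring changes, and the carbon-bromine bond stays as it is.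

How high a barrier does this step have?

Energies are electronic, at B3LYP-D3(BJ)/def2-SVP; the barrier is counted from the complex of the two partners; each number in a solvent rests on single points at the gas-phase geometries and is set against the gas phase; 0.5 kcal/mol or less counts as about the same. For this step the calculation finds a barrier of 13.6 kcal/mol in the gas phase. Acetonitrile lowers the barrier by 0.1 kcal/mol in the conductor-like model and lowers it by 0.5 kcal/mol in SMD: both count as about the same as in the gas phase. Toluene leaves the barrier unchanged to the tenth of a kcal/mol in the conductor-like model and raises it by 0.1 kcal/mol in SMD: both count as about the same as in the gas phase. Acetonitrile and toluene leave the barrier about where the other does, 0.1 kcal/mol apart, both in the conductor-like model. The charges are IAO charges. The labelled atoms are C7, N9 and S3 of the three-atom chain and C4 and C6 of the alkene: C7-C4 and S3-C6 form at them, C7-N9 drops to a double bond and C4-C6 drops to a single bond. Signs aside, the labelled atoms bear about as much charge at the transition state as at the reactant end of the path. Of every 100 steps computed alike whose labelled atoms bear about as much charge, signs aside, at the transition state, acetonitrile in the conductor-like model lowers the barrier in 46, leaves it about the same in 36 and raises it in 18: this step is one of the 36 with about the same barrier; in SMD acetonitrile leaves this step's barrier about the same.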